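`CC(=O)[C:8]#[N+:4][O-:2].C[C:5]#[C:6]C1OCCO1`

C8 carries an acetyl group. That is my starting point. C8 is bonded to N4, and N4 is bonded to O2, so those three atoms make up the dipole. On the other partner, C5 carries a methyl group and C6 carries a dioxolane ring. I write the step out: `CC(=O)[C:8]#[N+:4][O-:2].C[C:5]#[C:6]C1OCCO1>>CC(=O)[c:8]1[n:4][o:2][c:6](C2OCCO2)[c:5]1C`.

As drawn, from left to right, this step is a 1,3-dipolar cycloaddition of a nitrile oxide to an alkyne.

I read off the change. Two bonds form: C8-C5 and O2-C6. The reacting atoms make a ring of five atoms at the transition state. I am settled on that.

Now the height of the barrier. From the structures one would expect two pulls on it. The forecaster reasoned that the acetyl group would make the dipole electrophilic at its carbon end. It expected the alkyne to be only modestly polarized and the electronic match to be mediocre. It expected the two alkyne substituents to add a cost at both forming bonds.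

Then the energy of the whole step. The forecaster reasoned that two pi bonds would be traded for two sigma bonds. It expected the new ring to add a further gain, with the acetyl group staying conjugated to it.

I need real energies now. Barriers are counted from the complex of the two partners; unless something else is named they are given in electronic energy, in the gas phase, at ωB97M-V/def2-TZVP//B3LYP-D3(BJ)/def2-SVP. The calculation gives a 21.2 kcal/mol barrier in electronic energy above the complex of the two partners at ωB97M-V/def2-TZVP//B3LYP-D3(BJ)/def2-SVP in the gas phase. On this saddle point, the blind forecast of 14.0 kcal/mol for the barrier in electronic energy above the complex of the two partners at ωB97M-V/def2-TZVP//B3LYP-D3(BJ)/def2-SVP in the gas phase lies 7.2 kcal/mol under the calculated value.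

That is one number, and I go on from it, one kind of energy at a time. Zero-point energy comes in next, and I write down a 21.0 kcal/mol barrier in electronic energy with zero-point energy above the complex of the two partners at ωB97M-V/def2-TZVP//B3LYP-D3(BJ)/def2-SVP in the gas phase. Enthalpy is my next stop, and there I have a 20.1 kcal/mol barrier in enthalpy above the complex of the two partners at ωB97M-V/def2-TZVP//B3LYP-D3(BJ)/def2-SVP in the gas phase. The harmonic treatment of free energy brings a 23.3 kcal/mol barrier in free energy (harmonic, 1 atm) above the complex of the two partners at ωB97M-V/def2-TZVP//B3LYP-D3(BJ)/def2-SVP in the gas phase.

Soft vibrations need a word. In the treatment of low modes after Grimme, each vibration's entropy lies between that of a harmonic oscillator and that of a free rotor, the softer the vibration the closer to the rotor, while zero-point energy and enthalpy stay harmonic. With that treatment I note a 22.2 kcal/mol barrier in free energy (low modes after Grimme, 1 atm) above the complex of the two partners at ωB97M-V/def2-TZVP//B3LYP-D3(BJ)/def2-SVP in the gas phase.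

One turn remains, the standard state. The harmonic treatment now brings a 23.3 kcal/mol barrier in free energy (harmonic, 1 M) above the complex of the two partners at ωB97M-V/def2-TZVP//B3LYP-D3(BJ)/def2-SVP in the gas phase. The Grimme treatment brings a 22.2 kcal/mol barrier in free energy (low modes after Grimme, 1 M) above the complex of the two partners at ωB97M-V/def2-TZVP//B3LYP-D3(BJ)/def2-SVP in the gas phase.

Now I follow the step to its end. The path closes with a -73.7 kcal/mol reaction energy in electronic energy between the minima at the two ends of the path at B3LYP-D3(BJ)/def2-SVP in the gas phase. The calculation also reaches a -79.9 kcal/mol reaction energy in electronic energy between the minima at the two ends of the path at ωB97M-V/def2-TZVP//B3LYP-D3(BJ)/def2-SVP in the gas phase. The blind forecast of -70.0 kcal/mol for the reaction energy in electronic energy between the minima at the two ends of the path at ωB97M-V/def2-TZVP//B3LYP-D3(BJ)/def2-SVP in the gas phase lies 9.9 kcal/mol over the calculated value.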